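`CCOC(=O)[C:9]1=[CH:6][C@@H:8](C)[O:1]1>>CCOC(=O)[C:9](/[CH:6]=[CH:8]/C)=[O:1]`

`CN(C)C(=O)[C:9]1=[CH:6][C@@H:8](C)[O:1]1>>CN(C)C(=O)[C:9](/[CH:6]=[CH:8]/C)=[O:1]`

The two reactions drawn here belong to one class: read from left to right, each is a four-electron ring opening of a 2H-oxete.

Same in both: the reactant is a four-membered ring of one oxygen and three carbons, with one carbon-carbon double bond inside it. Going round the ring: O1, C9, C6, C8, back to O1, with the double bond at C9-C6. C6 carries a hydrogen, C8 a hydrogen and a methyl group. The bond changes are also shared by the two members. O1-C8 breaks, and no bond forms. C9-C6 drops to a single bond. C6-C8 rises to a double bond. O1-C9 rises to a double bond, and O1 ends up as a ketone oxygen on C9. The one change sits on C9: the ethoxycarbonyl member has an ester group there, the dimethylcarbamoyl member a dimethylamide group. That group stands directly on a reacting atom, one whose bonds to O1 and C6 both change order, and C9 is next to O1, one end of the breaking bond. Products: the ring is gone and each chain is open. The ethoxycarbonyl member gives a keto ester, the dimethylcarbamoyl member a keto amide. In each, the ketone carbon C9 is bonded to the group's carbonyl carbon on one side and to C6 on the other, and the C6-C8 double bond is drawn trans, with the methyl group on C8.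

The energies in both media rest on the geometries optimised in the gas phase; a barrier means, for both members, the height above the reactant at its lowest located minimum; gaps of 1.0 kcal/mol or less are left uncalled; all barriers here are electronic energies from one level, B3LYP-D3(BJ)/def2-SVP.

The ethoxycarbonyl member comes to a barrier of 23.7 kcal/mol in the gas phase, the dimethylcarbamoyl member to one of 22.4 kcal/mol; the gap is 1.3 kcal/mol, and the lower barrier is the dimethylcarbamoyl member's.

In a conductor-like polarizable continuum model of acetonitrile the calculation gives 21.9 kcal/mol for the ethoxycarbonyl member and 20.9 kcal/mol for the dimethylcarbamoyl member: 1.0 kcal/mol apart, and so too close to call.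

With the change of medium the ethoxycarbonyl member's barrier moves by -1.8 kcal/mol and the dimethylcarbamoyl member's by -1.5 kcal/mol; the gap, the dimethylcarbamoyl member's barrier less the ethoxycarbonyl member's, goes from -1.3 kcal/mol to -1.0 kcal/mol: a move of 0.3 kcal/mol.

Taking the counted pairs of the class together, 368 pairs of 264 reactions, a barrier's move has a median size of 1.8 kcal/mol, a gap's move one of 0.4 kcal/mol, and eight of ten gaps move by no more than 0.9 kcal/mol; of the 296 pairs whose gap is called in the gas phase, the order in the conductor-like model of acetonitrile is the same in 287, the reverse in none and too close to call in 9; the count takes in this pair too.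

As for a further pair of this class, what the gap is in the gas phase serves as the estimate in the conductor-like model of acetonitrile, and eight of ten stay within 0.9 kcal/mol of that; the barriers themselves move at least twice as far: 1.8 kcal/mol in the median against 0.4 kcal/mol; what is counted is what the change of medium does to a pair's gap, not the error of the continuum model.

The gap of this pair moves by 0.3 kcal/mol, which lies within the 0.9 kcal/mol that covers eight cases of ten; and the order that is called in the gas phase cannot be called in the conductor-like model of acetonitrile.

How often such an estimate holds was counted on some computed cases of the class; for further cases it may hold less often.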